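For the step `O=c1o[c:7](C(F)(F)F)[cH:5][cH:4][cH:6]1.FC(F)(F)[C:3]#[CH:9]>>O=C1O[C@:7]2(C(F)(F)F)[CH:5]=[CH:4][C@H:6]1[C:3](C(F)(F)F)=[CH:9]2`, how high is the barrier, how long are the forming bonds at the transition state, and how far has the reaction come at that point?

The forecaster could see these structures, the bonds that change, the level and the medium; it could see no number of the calculation. The step drawn here, read from left to right, is a Diels-Alder reaction of a 2-pyrone with an alkyne. Partner A is `O=c1[cH:6][cH:4][cH:5][c:7](C(F)(F)F)o1`, which bears C4, C5, C6 and C7, and partner B is `[CH:9]#[C:3]C(F)(F)F`, which bears C3 and C9. As drawn, partner A is a six-membered ring that holds one oxygen atom and a carbonyl group. C7 carries a trifluoromethyl group and is bonded to the ring oxygen, while C6 is bonded to the carbonyl carbon. In partner B, C3 carries a trifluoromethyl group, C9 carries hydrogen, and C3-C9 is drawn as a triple bond. Two bonds form, C6-C3 and C7-C9. In the product the ester group bridges C6 and C7, and both C3-C9 and C4-C5 are drawn as double bonds.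

The forecaster reasoned, mistakenly, that the ring oxygen would push electron density onto C7; in fact the oxygen feeds C5 and C6, making C6 the nucleophilic end of the diene. It reasoned, also mistakenly, that the carbonyl group would deplete C6; by conjugation that group depletes C4 and C7, making C7 the electrophilic end. It thought that the trifluoromethyl group on C3 would leave C9 as the electrophilic carbon of the triple bond. With the pairing that it assumed, C7-C9 should be the shorter forming bond at the transition state and C6-C3 should be the longer one.

The forecaster argued that partner A would give up the stabilisation of its ring and that a triple bond would be a poorer partner than a double bond. These two effects should push the barrier up. Still mistaking C7 for the donor end, the forecaster argued that the lowered empty orbital of partner B and the oxygen-bearing end of partner A should make a good donor-acceptor match. That match should work against the two effects. The forecaster pictured both forming bonds as a good way along from contact to their final lengths, with the ring only partly disrupted. It concluded that the transition state would be central.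

The calculation finds a transition state with a single imaginary frequency of 460i cm-1. This saddle point has C6-C3 at 2.27 Å at the transition state, and the forecast of 2.38 Å for C6-C3 was 0.11 Å too long, which counts as a hit. The other forming bond comes out with C7-C9 at 2.24 Å: the forecast of 2.18 Å for C7-C9 was 0.06 Å too short, which counts as a hit. For scale, the path ends with C6-C3 at 1.52 Å at the product end of the path and C7-C9 at 1.52 Å. The motion across the saddle point involves both bonds: of the stretching of the two forming bonds in the imaginary mode, C6-C3 makes up 51%, and of the stretching of the two forming bonds in the imaginary mode, C7-C9 makes up 49%.

How far has the reaction come at this point? The bond orders are of Wiberg's kind, in the IAO basis and the charges are IAO charges, at B3LYP-D3(BJ)/def2-SVP. In partner B the optimised structure shows a C3-C9 bond order of 2.47 at the transition state. Partner A shows a C4-C5 bond order of 1.43, a C6-C4 bond order of 1.42 and a C5-C7 bond order of 1.38. The forming bonds stand at a C6-C3 bond order of 0.30 and a C7-C9 bond order of 0.31. C6-C3 has made 30% of its change in bond order, and C7-C9 has made 32% of its change in bond order. On average the two forming bonds stand at 31% of their change in bond order. The blind forecast that the transition state would be central does not hold: the saddle point is early. Along the path the bonds change in one stage, and along the path C7-C9 and C6-C3 change together. Between the partners, partner A has given up 0.06 e of charge at the transition state, and partner B has taken up 0.06 e of charge at the transition state.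

What remains is the energy of this structure. Barriers are counted from the separated molecules; unless something else is named they are given in electronic energy, in the gas phase, at ωB97M-V/def2-TZVP//B3LYP-D3(BJ)/def2-SVP. Each partner pays to reach the shape it has at the saddle point, and the two distorted partners then interact. The electronic distortion energy of partner B at B3LYP-D3(BJ)/def2-SVP in the gas phase, 12.8 kcal/mol, is smaller than that of partner A, 18.0 kcal/mol. The 18.0 kcal/mol of electronic energy to distort partner A, the 12.8 kcal/mol of electronic energy to distort partner B and the electronic interaction energy of -15.7 kcal/mol between them add up to the barrier of 15.1 kcal/mol in electronic energy above the separated molecules at B3LYP-D3(BJ)/def2-SVP in the gas phase. Turning to continuum media, going from the gas phase to a conductor-like polarizable continuum model of toluene at B3LYP-D3(BJ)/def2-SVP, in electronic energy, moves the barrier, counted from the separated molecules, by 0.6 kcal/mol, which counts as about the same. For the other medium, going from the gas phase to a conductor-like polarizable continuum model of acetonitrile at B3LYP-D3(BJ)/def2-SVP, in electronic energy, raises the barrier, counted from the separated molecules, by 1.1 kcal/mol. Over the whole step, the calculation arrives at a -47.4 kcal/mol reaction energy in electronic energy between the separate, relaxed molecules of the two sides at ωB97M-V/def2-TZVP//B3LYP-D3(BJ)/def2-SVP in the gas phase.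

That leaves the height of the barrier. With the saddle point and the minima on both sides kept as optimised at B3LYP-D3(BJ)/def2-SVP, the barrier in electronic energy above the separated molecules in the gas phase comes to 15.1 kcal/mol at B3LYP-D3(BJ)/def2-SVP, 23.6 kcal/mol at B3LYP/6-31G(d), 15.9 kcal/mol at M06-2X/6-31G(d), 21.2 kcal/mol at ωB97X-D/6-311+G(d,p) and 19.7 kcal/mol at ωB97M-V/def2-TZVP. The blind forecast of 24.0 kcal/mol for the barrier in electronic energy above the separated molecules at ωB97M-V/def2-TZVP//B3LYP-D3(BJ)/def2-SVP in the gas phase was 4.3 kcal/mol too high.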